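The tetrazine ring of the cyclobutyl member reacts with acetylene as drawn in `C1CC([c:7]2[n:11][n:6][cH:10][n:9][n:3]2)C1.[CH:5]#[CH:1]>>C1CC([C@:7]23[N:11]=[N:6][C@H:10]([N:9]=[N:3]2)[CH:5]=[CH:1]3)C1`. Here the ring carbon C7 bears a cyclobutyl group, and C10, across the ring from C7, bears a hydrogen. Two bonds form, C7-C1 and C10-C5, each joining a ring carbon to one end of the alkyne. The oxazol-2-yl member, `[cH:10]1[n:6][n:11][c:7](-c2ncco2)[n:3][n:9]1`, keeps the same ring and the same partner, with an oxazol-2-yl group on C7 in place of the cyclobutyl group. The one change therefore sits directly on an atom that gains a bond.

The forecaster reasoned that the barrier would depend on how low the empty orbital of the tetrazine lay. It thought that a saturated group on C7 would act as a weak donor and push that orbital slightly upward. The oxazol-2-yl group was thought to lower that orbital by conjugation and by inductive withdrawal. The forecaster expected part of the conjugation to be lost as C7 rehybridized, and it reasoned that the withdrawal would remain. The forecaster concluded that the oxazol-2-yl member would have the lower barrier, and it guessed the size of the gap as well.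

The setting, unless another is named: electronic energy, ωB97M-V/def2-TZVP//B3LYP-D3(BJ)/def2-SVP, the gas phase, with a barrier measured from the separated molecules. As for the ranking of the two members, the blind forecast that the oxazol-2-yl member would have the lower barrier holds: the barrier in electronic energy above the separated molecules at ωB97M-V/def2-TZVP//B3LYP-D3(BJ)/def2-SVP in the gas phase for the oxazol-2-yl member, 15.6 kcal/mol, is lower than that for the cyclobutyl member, 17.2 kcal/mol. In the calculation, the barrier in electronic energy above the separated molecules at ωB97M-V/def2-TZVP//B3LYP-D3(BJ)/def2-SVP in the gas phase of the oxazol-2-yl member lies 1.6 kcal/mol below that of the cyclobutyl member. Concerning the size of that gap, the blind forecast of 2.5 kcal/mol for the gap by which the oxazol-2-yl member would lie below the other, both barriers taken in electronic energy above the separated molecules at ωB97M-V/def2-TZVP//B3LYP-D3(BJ)/def2-SVP in the gas phase, came out 0.9 kcal/mol too large, which counts as a hit.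

The transition states come next. The group that was changed stands on C7, and the bond to ask about is C7-C1, then C10-C5 across the ring. C7-C1 at the transition state of the cyclobutyl member, 2.19 Å, is longer than C10-C5, 2.15 Å, and C10-C5 at the transition state of the oxazol-2-yl member, 2.15 Å, is shorter than C7-C1, 2.21 Å. Bond orders are Wiberg bond orders in the IAO basis, at B3LYP-D3(BJ)/def2-SVP. Set side by side, the two members are about the same in the C10-C5 distance, the C7-C1 distance, the mean share of their change in bond order that the two forming bonds have made and the synchronicity, all at the transition state. Each member can also be read on its own: at the transition state of the cyclobutyl member, C10-C5 and C7-C1 are about equally far along; at the transition state of the oxazol-2-yl member, C10-C5 and C7-C1 are about equally far along. On the position along the path, the transition state is early in both members.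

The step ends in a bridged adduct, drawn for the oxazol-2-yl member as `c1coc([C@]23C=C[C@H](N=N2)N=N3)n1`. The reaction energy in electronic energy between the separate, relaxed molecules of the two sides at ωB97M-V/def2-TZVP//B3LYP-D3(BJ)/def2-SVP in the gas phase for the oxazol-2-yl member, -43.7 kcal/mol, is lower than that for the cyclobutyl member, -40.5 kcal/mol. A second pair of barriers closes the comparison: the barrier in electronic energy above the separated molecules at B3LYP-D3(BJ)/def2-SVP in the gas phase for the cyclobutyl member, 13.6 kcal/mol, and that for the oxazol-2-yl member, 12.8 kcal/mol, are about the same.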